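`O=Cc1cccc([C:5]#[N+:9][S-:7])c1.CO[CH:2]=[CH2:6]>>CO[C@@H:2]1[S:7][N:9]=[C:5](c2cccc(C=O)c2)[CH2:6]1`

`CC(=O)Oc1cccc([C:5]#[N+:9][S-:7])c1.CO[CH:2]=[CH2:6]>>CO[C@H:2]1[S:7][N:9]=[C:5](c2cccc(OC(C)=O)c2)[CH2:6]1`

The two reactions drawn here belong to one class: read from left to right, each is a 1,3-dipolar cycloaddition of a nitrile sulfide to an alkene.

The formyl member and the acetoxy member share the alkene and the reacting core. The alkene is an ethene with a methoxy group on C2, and C6 is its unsubstituted methylene end. The other partner in each case is a benzene ring bearing a nitrile sulfide unit: C5 is joined to the ring and by a triple bond to N9, and N9 carries S7. As drawn, N9 bears the formal positive charge and S7 the formal negative charge. Two bonds form in each reaction, C5-C6 and S7-C2, and no bond is drawn as broken. C6-C2 drops to a single bond, and C5-N9, drawn triple in the reactant, is drawn double in the product.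

The one group that is changed stands on the benzene ring: a formyl group in the formyl member, an acetoxy group, attached through its ester oxygen, in the acetoxy member. In both it occupies the meta position relative to the ring carbon that carries C5. It stands on no atom that gains a bond and on no neighbour of such an atom. Each product holds a five-membered ring of one sulfur, one nitrogen and three carbons. In that ring C2 keeps the methoxy group, and C5 carries the benzene ring with its formyl or acetoxy group in place.

A barrier means, for both members, the height above the separated molecules; at 1.0 kcal/mol or less a gap counts as too close to call; the barriers are told in electronic energy, in the gas phase; each structure is the one optimised at B3LYP-D3(BJ)/def2-SVP, whatever the level of its energy. At M06-2X/def2-TZVP one finds a barrier of 9.7 kcal/mol for the formyl member and of 10.9 kcal/mol for the acetoxy member, a gap of 1.2 kcal/mol with the formyl member as the lower. The formyl member's barrier stands at 8.3 kcal/mol and the acetoxy member's at 9.5 kcal/mol at ωB97M-V/def2-TZVP; the formyl member's is the lower by 1.2 kcal/mol. The formyl member's barrier moves by -1.4 kcal/mol from M06-2X/def2-TZVP to ωB97M-V/def2-TZVP, the acetoxy member's by -1.4 kcal/mol; the gap, the acetoxy member's barrier less the formyl member's, stays at +1.2 kcal/mol: no move, to the tenth. Among 1,039 counted pairs that 586 reactions of the class form, barriers move by 1.3 kcal/mol in the median, gaps by 0.3 kcal/mol, each taken without its sign; in eight of ten pairs the gap moves by 0.5 kcal/mol at most; where the gap is called at M06-2X/def2-TZVP, in 696 pairs, the order holds at ωB97M-V/def2-TZVP in 641, turns in none and is too close to call in 55; this pair is one of those counted. If a further pair of this class is in question, the estimate of the gap at ωB97M-V/def2-TZVP is the gap at M06-2X/def2-TZVP, to within 0.5 kcal/mol in eight cases of ten; a barrier by itself moves by 1.3 kcal/mol in the median, at least twice as far as a gap (0.3 kcal/mol); the 0.5 kcal/mol comes from the spread of the gaps' moves and holds nothing of the error of either level. For this pair the gap's move is 0.0 kcal/mol: within the 0.5 kcal/mol of eight in ten; the formyl member has the lower barrier at M06-2X/def2-TZVP and at ωB97M-V/def2-TZVP alike: the order holds.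

How often such an estimate holds was counted on some computed cases of the class; for further cases it may hold less often.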